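Notes to self on one pair, drawing first: `C[C:8]#[N+:9][CH2-:5].Fc1ccc([C:7]#[CH:4])cc1>>C[C:8]1=[N:9][CH2:5][C:7](c2ccc(F)cc2)=[CH:4]1`. In `[CH2-:5][N+:9]#[C:8]C`, C5 is the methylene end with the formal negative charge, N9 carries the formal positive charge, and C8 is the carbon that bears the methyl group. In `[CH:4]#[C:7]c1ccc(F)cc1`, C4 and C7 are the two alkyne carbons: C4 bears a hydrogen and C7 bears the aryl ring. C8-C4 and C5-C7 are the two new bonds, and C4-C7 and C8-N9 are each drawn triple on the left and double on the right. The drawn product, `CC1=NCC(c2ccc(F)cc2)=C1`, holds a five-membered ring.

The one change is in the group on C7. The aryl ring sits directly on that atom, which gains a bond. What differs sits at the para position of the ring, away from the reacting atoms: a fluorine in the 4-fluorophenyl member, a nitro group in the 4-nitrophenyl member, whose alkyne is `C#Cc1ccc([N+](=O)[O-])cc1`.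

The forecaster reasoned that the barrier should fall as the alkyne's lowest unoccupied orbital drops and electron density is pulled off the triple bond. The forecaster judged the fluorine to be close to neutral. The nitro group was expected to act as a strong acceptor, conjugated through the ring to C7. The forecaster thought the ring would damp this effect, but the nitrophenyl alkyne should still have the lower barrier. The forecaster guessed a figure for the gap as well.

Unless the sentence names something else, read every energy as electronic energy at ωB97M-V/def2-TZVP on geometries from B3LYP-D3(BJ)/def2-SVP in the gas phase and every barrier as measured from the separated molecules. The blind forecast that the 4-nitrophenyl member would have the lower barrier holds: the barrier in electronic energy above the separated molecules at ωB97M-V/def2-TZVP//B3LYP-D3(BJ)/def2-SVP in the gas phase for the 4-fluorophenyl member, 8.1 kcal/mol, is higher than that for the 4-nitrophenyl member, 5.8 kcal/mol. The size of the gap: the blind forecast of 2.5 kcal/mol for the gap by which the 4-nitrophenyl member would lie below the other, both barriers taken in electronic energy above the separated molecules at ωB97M-V/def2-TZVP//B3LYP-D3(BJ)/def2-SVP in the gas phase, came out 0.2 kcal/mol too large, which counts as a hit. From one member to the other, the barrier in electronic energy above the separated molecules at ωB97M-V/def2-TZVP//B3LYP-D3(BJ)/def2-SVP in the gas phase of the 4-fluorophenyl member lies 2.3 kcal/mol above that of the 4-nitrophenyl member. Beside those stands a second pair of barriers: the barrier in electronic energy above the separated molecules at B3LYP-D3(BJ)/def2-SVP in the gas phase for the 4-nitrophenyl member, 1.1 kcal/mol, is lower than that for the 4-fluorophenyl member, 4.8 kcal/mol.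

Now the two transition states, one bond at a time. The group sits on C7. The bond to ask about next is C5-C7. C5-C7 at the transition state of the 4-fluorophenyl member, 2.64 Å, is shorter than that bond at the transition state of the 4-nitrophenyl member, 2.79 Å. Then the other new bond, the one at C4. The 4-fluorophenyl member has C8-C4 at 2.35 Å at the transition state of the 4-fluorophenyl member, and the 4-nitrophenyl member has C8-C4 at 2.32 Å at the transition state of the 4-nitrophenyl member.

Progress of the bonds: the bond orders are of Wiberg's kind, in the IAO basis, at B3LYP-D3(BJ)/def2-SVP. The two members are about the same in the share of its change in bond order that C8-C4 has made and the share of its change in bond order that C5-C7 has made, all at the transition state. Along the path, the transition state is early in both members. Where the step ends: the reaction energy in electronic energy between the separate, relaxed molecules of the two sides at ωB97M-V/def2-TZVP//B3LYP-D3(BJ)/def2-SVP in the gas phase for the 4-nitrophenyl member, -98.0 kcal/mol, and that for the 4-fluorophenyl member, -97.5 kcal/mol, are about the same.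

And the barrier beside the C5-C7 distance at the transition state?

In this pair the lower barrier in electronic energy above the separated molecules at ωB97M-V/def2-TZVP//B3LYP-D3(BJ)/def2-SVP in the gas phase goes with the longer C5-C7 distance at the transition state.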